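Student: For `CCC[C@@:2]12C(OC)=[CH:6][C@@H:10]([N:8]=[N:7]1)[N:1]=[N:9]2>>CCC[c:2]1c(OC)[cH:6][cH:10][n:8][n:7]1.[N:1]#[N:9]`, how far and which way is the barrier corrected from one kind of energy to the other, and what margin do I keep on a further step?

Tutor: Begin with the bonds. Two have to break, C2-N9 and N1-C10, and none is drawn as forming. The step drawn here, read from left to right, is a retro-Diels-Alder loss of dinitrogen from the bicyclic adduct of an azine and an alkyne. The reactant `CCC[C@:2]12[N:7]=[N:8][C@H:10]([CH:6]=C1OC)[N:1]=[N:9]2` has two bridgehead carbons, C2 and C10, linked by three bridges of two atoms each, and any two bridges close a six-membered ring through the bridgeheads. One bridge is the double-bonded pair N7 and N8, with N7 on C2 and N8 on C10. A second is the double-bonded pair N9 and N1, with N9 on C2 and N1 on C10. The third is a carbon-carbon double bond: its carbon on C2 carries the methoxy group, and its other carbon, C6, carries a hydrogen and is bonded to C10. C2 bears the propyl group, and C10 bears a hydrogen. The two cuts release N1 and N9 as dinitrogen `[N:1]#[N:9]`, in which N9-N1 is a triple bond. The product `CCC[c:2]1[n:7][n:8][cH:10][cH:6]c1OC` is a pyridazine, in which C2-N7, C10-N8 and C10-C6 gain double-bond character and N8-N7 gives up its drawn double bond for a ring bond. C2 now bears only the propyl group, N7 and the methoxy-bearing carbon, and C10 only its hydrogen, N8 and C6.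

Both barriers count from the reactant at its lowest located minimum, at B3LYP-D3(BJ)/def2-SVP, with geometries and harmonic frequencies of that level, as an ideal gas at 298.15 K and 1 atm; in this class one molecule passes through the saddle point. From electronic to Gibbs free energy a barrier adds three changes: zero-point energy, thermal enthalpy, and entropy times minus the temperature. This step has an electronic barrier of 1.0 kcal/mol; in free energy it stands at 0.4 kcal/mol: a correction of -0.6 kcal/mol. The class is counted over 53 steps: their median correction is -0.8 kcal/mol, and four in five of them fall between -1.0 kcal/mol and -0.7 kcal/mol; the step told here lies over that range. The rule to carry over: electronic barrier less 0.8 kcal/mol gives the barrier in free energy, within 0.2 kcal/mol for at least four in five counted steps. What the median correction gives here, 0.2 kcal/mol, misses the computed 0.4 kcal/mol by 0.2 kcal/mol: inside the margin; the margin is the longer of that range's two sides from the median, so a step beyond the end nearer the median can still lie inside it.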